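`[H]/[C-:7]=[C:4](\OC)[N@@H+:3](C)OC`

Notes to self on the fragmentation step. Bond bookkeeping to begin: N3-C4 breaks, and that is the one bond that is cut. The C4-C7 link is drawn double in the reactant and triple in the product. Nothing new is made between the two fragments.

The whole step with labels is `[H]/[C-:7]=[C:4](\OC)[N@@H+:3](C)OC>>CO[C:4]#[CH:7].CO[NH:3]C`. In the reactant `[H]/[C-:7]=[C:4](\OC)[N@@H+:3](C)OC` the nitrogen N3 carries a formal positive charge, a hydrogen, a methyl group and a methoxy group. C4 is the carbon it hangs on, and C4 also holds a methoxy group of its own. C7 is the neighbouring carbon, with one hydrogen and a formal negative charge. So plus and minus sit two atoms apart in one molecule, with C4 between them. When N3 leaves with the bonding pair, both formal charges vanish: the products are the neutral alkyne `C#COC` and the neutral amine `CNOC`. One molecule goes in, two come out.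

The saddle point and the minima on both sides of it were optimised at B3LYP-D3(BJ)/def2-SVP, and every other level here is a single point on those structures.

Questions to keep in mind while reading the numbers. How high is the climb for cutting this one bond? How does the energy at the product end of the path compare with the reactant end? How much does each answer move when the level is changed?

Convention before any number: energies are given in electronic energy at B3LYP-D3(BJ)/def2-SVP in the gas phase, unless something else is named, and a barrier is counted from the minimum at the reactant end of the path.

At the geometry's own level the calculation gives a barrier of 9.2 kcal/mol in electronic energy above the minimum at the reactant end of the path at B3LYP-D3(BJ)/def2-SVP in the gas phase. For the two ends of the path it gives a reaction energy in electronic energy between the minima at the two ends of the path at B3LYP-D3(BJ)/def2-SVP in the gas phase that comes to -17.5 kcal/mol.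

Next, the same level with the dispersion term taken away. The calculation then gives a barrier of 9.1 kcal/mol in electronic energy above the minimum at the reactant end of the path at B3LYP/def2-SVP//B3LYP-D3(BJ)/def2-SVP in the gas phase. On the size of that change, at B3LYP-D3(BJ)/def2-SVP, in electronic energy, the D3(BJ) dispersion term moves the barrier, counted from the minimum at the reactant end of the path, by 0.1 kcal/mol, which counts as about the same. The two ends of the path now give a reaction energy in electronic energy between the minima at the two ends of the path at B3LYP/def2-SVP//B3LYP-D3(BJ)/def2-SVP in the gas phase that comes to -19.8 kcal/mol.

Then the third level. Here the calculation gives a barrier of 11.0 kcal/mol in electronic energy above the minimum at the reactant end of the path at ωB97M-V/def2-TZVP//B3LYP-D3(BJ)/def2-SVP in the gas phase. Against the geometry's own level, going from B3LYP-D3(BJ)/def2-SVP to ωB97M-V/def2-TZVP//B3LYP-D3(BJ)/def2-SVP, in electronic energy in the gas phase, raises the barrier, counted from the minimum at the reactant end of the path, by 1.8 kcal/mol. For the ends of the path this calculation gives a reaction energy in electronic energy between the minima at the two ends of the path at ωB97M-V/def2-TZVP//B3LYP-D3(BJ)/def2-SVP in the gas phase that comes to -16.1 kcal/mol.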